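Consider the step drawn as `C/[CH:8]=[N+:4]1/CCC(=O)[N-:9]1.C[CH:6]=[O:1]>>C[C@H:8]1[N:4]2CCC(=O)[N:9]2[C@@H:6](C)[O:1]1`. The left-hand partner is a five-membered ring of two adjacent nitrogen atoms and three carbon atoms, and one of those carbons is a carbonyl carbon. N9 carries the formal negative charge and sits directly on that carbonyl carbon. N4, its neighbour in the ring, carries the formal positive charge and is doubly bonded to C8, a carbon outside the ring that bears a methyl group and a hydrogen. In the second partner, C6 likewise bears a methyl group and a hydrogen, and it is doubly bonded to O1. So the three-atom chain of C8, N4 and N9 meets the two-atom unit of C6 and O1. C8-O1 forms, and N9-C6 forms. C8-N4 drops to a single bond, and O1-C6 drops to a single bond. The product is drawn with two five-membered rings that share a nitrogen-nitrogen bond.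

The step drawn here, read from left to right, is a 1,3-dipolar cycloaddition of an azomethine imine to a carbonyl group.

The saddle point under discussion has the exo shape. Its barrier can be quoted as several numbers, each correct for its own setting. How high is it in the reference setting? How far does that value move when the same structures are passed to other levels of theory? What does a continuum medium do to it? And where does the path end?

What follows is electronic energy at ωB97M-V/def2-TZVP on geometries from B3LYP-D3(BJ)/def2-SVP in the gas phase, with each barrier counted from the separated molecules, wherever nothing else is named. For this saddle point the calculation arrives at a 5.1 kcal/mol barrier at ωB97M-V/def2-TZVP//B3LYP-D3(BJ)/def2-SVP in the gas phase, in electronic energy, above the separated molecules.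

The structures can stay exactly as they are while the method for the energy is exchanged. Side by side, one set of structures, the saddle point and the minima on both sides as optimised at B3LYP-D3(BJ)/def2-SVP, gives a barrier in electronic energy above the separated molecules in the gas phase of 3.6 kcal/mol at B3LYP-D3(BJ)/def2-SVP, 6.5 kcal/mol at M06-2X/def2-TZVP, 3.5 kcal/mol at ωB97X-D/def2-SVP, 8.6 kcal/mol at ωB97X-D/def2-TZVP and 5.1 kcal/mol at ωB97M-V/def2-TZVP. Each value can then be set against the level that supplied the geometries. In the first such comparison, from B3LYP-D3(BJ)/def2-SVP to M06-2X/def2-TZVP//B3LYP-D3(BJ)/def2-SVP the barrier, counted from the separated molecules, rises by 2.9 kcal/mol; both barriers are in electronic energy in the gas phase. In the second, from B3LYP-D3(BJ)/def2-SVP to ωB97X-D/def2-SVP//B3LYP-D3(BJ)/def2-SVP the barrier, counted from the separated molecules, moves by 0.1 kcal/mol: the two values count as about the same; both barriers are in electronic energy in the gas phase. In the third, from B3LYP-D3(BJ)/def2-SVP to ωB97X-D/def2-TZVP//B3LYP-D3(BJ)/def2-SVP the barrier, counted from the separated molecules, rises by 5.0 kcal/mol; both barriers are in electronic energy in the gas phase.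

The medium comes last. Two solvents appear, each with two continuum models. For the first solvent, at B3LYP-D3(BJ)/def2-SVP, in electronic energy, a conductor-like polarizable continuum model of acetonitrile in place of the gas phase raises the barrier, counted from the separated molecules, by 6.6 kcal/mol, while at B3LYP-D3(BJ)/def2-SVP, in electronic energy, the SMD (solvation model based on density) continuum model of acetonitrile in place of the gas phase raises the barrier, counted from the separated molecules, by 6.1 kcal/mol. For the other solvent, at B3LYP-D3(BJ)/def2-SVP, in electronic energy, a conductor-like polarizable continuum model of toluene in place of the gas phase raises the barrier, counted from the separated molecules, by 3.3 kcal/mol, while at B3LYP-D3(BJ)/def2-SVP, in electronic energy, the SMD (solvation model based on density) continuum model of toluene in place of the gas phase raises the barrier, counted from the separated molecules, by 3.2 kcal/mol.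

That leaves the far end of the path, at the product. The step has a reaction energy of -12.7 kcal/mol at B3LYP-D3(BJ)/def2-SVP in the gas phase, in electronic energy, between the minima at the two ends of the path. The path shows a reaction energy of -17.6 kcal/mol at ωB97M-V/def2-TZVP//B3LYP-D3(BJ)/def2-SVP in the gas phase, in electronic energy, between the minima at the two ends of the path.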